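`C[Si](C)(C)Cc1ccc[n:2][c:9]1[N:7]=[N+:6]=[N-:8]>>C[Si](C)(C)Cc1ccc[n:2]2[c:9]1[n:7][n:6][n:8]2`

`C[Si](C)(C)Oc1ccc[n:2][c:9]1[N:7]=[N+:6]=[N-:8]>>C[Si](C)(C)Oc1ccc[n:2]2[c:9]1[n:7][n:6][n:8]2`

The pair shown is made of two reactions of a single class: each time, from left to right as drawn, an azide-tetrazole ring closure.

Same in both: the left-hand side is a pyridine with an azide on C9, the ring carbon beside the ring nitrogen N2. The azide chain runs from N7 on C9 through N6 to the terminal N8, with a formal plus on N6 and a formal minus on N8. The right-hand side is a single fused bicycle, a five-membered tetrazole ring sharing an edge with the six-membered ring, and it carries no formal charges. For the (trimethylsilyl)methyl member and the trimethylsiloxy member alike, the new bond is N2-N8, which closes the ring through N2, C9, N7, N6 and N8. As drawn, no bond is gone. C9-N7 gains double-bond character. The one changed group stands on the other ring neighbour of C9, on both sides of each reaction. In the (trimethylsilyl)methyl member, a methylene carbon links the trimethylsilyl unit to that ring carbon; in the trimethylsiloxy member, an oxygen does. The group therefore sits next to C9, an atom whose bonds change, and further off from N2 and the azide nitrogens.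

The four numbers rest on the structures optimised at B3LYP-D3(BJ)/def2-SVP; both reaction energies are defined alike: the difference between the reactant and the product, each at its lowest located minimum, with the left-hand side subtracted; gas phase and electronic energy are common to the four reaction energies; lower means more negative or less positive, and a lower member is named only where the two differ by more than 1.0 kcal/mol.

Taken at B3LYP-D3(BJ)/def2-SVP, the reaction energy is -0.9 kcal/mol in the (trimethylsilyl)methyl member's case and -2.6 kcal/mol in the trimethylsiloxy member's, so that the trimethylsiloxy member lies 1.7 kcal/mol lower.

The reaction energies at B3LYP-D3(BJ)/def2-TZVP are -0.8 kcal/mol (the (trimethylsilyl)methyl member) and -1.7 kcal/mol (the trimethylsiloxy member); with a difference of 0.9 kcal/mol no lower member is named.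

On paper, the trimethylsiloxy member's reaction forwards and the (trimethylsilyl)methyl member's backwards add up to an exchange, whose energy is the trimethylsiloxy member's reaction energy less the (trimethylsilyl)methyl member's.

Between B3LYP-D3(BJ)/def2-SVP and B3LYP-D3(BJ)/def2-TZVP the shifts in reaction energy are +0.1 kcal/mol for the (trimethylsilyl)methyl member, +0.9 kcal/mol for the trimethylsiloxy member; the difference reads -1.7 kcal/mol at B3LYP-D3(BJ)/def2-SVP and -0.9 kcal/mol at B3LYP-D3(BJ)/def2-TZVP and so changes by 0.8 kcal/mol.

In this class, where 447 pairs of 391 reactions are counted, a pair's difference changes by a median of 0.1 kcal/mol, against 0.1 kcal/mol for a reaction energy alone, both as sizes; in eight pairs out of ten the change is 0.3 kcal/mol or less; 162 pairs can be ranked at B3LYP-D3(BJ)/def2-SVP, and at B3LYP-D3(BJ)/def2-TZVP the ranking is unchanged in 153, reversed in none and lost, as too close, in 9; the pairs counted for the class include this pair.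

Given a further pair from this class, the difference at B3LYP-D3(BJ)/def2-SVP is kept as the estimate at B3LYP-D3(BJ)/def2-TZVP, with 0.3 kcal/mol either way covering eight cases out of ten; in 153 of the 162 ranked pairs the lower member stays the same; for a single reaction energy the median shift, 0.1 kcal/mol, is not above the 0.1 kcal/mol by which a difference changes; whether either level is right in itself, these counts do not say.

This pair's own difference changes by 0.8 kcal/mol between the two settings, outside the rule's 0.3 kcal/mol; the ranking that can be given at B3LYP-D3(BJ)/def2-SVP, with the trimethylsiloxy member lower, is too close to call at B3LYP-D3(BJ)/def2-TZVP.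

How often such an estimate holds was counted on some computed cases of the class; for further cases it may hold less often.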